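`C=[C:9](C)/[C:6](N)=[C:3](/N)[C:2](C)=O`

How much does the barrier of this reaction depend on the level of theory I pick?

Begin with the ring of four reacting atoms at the saddle point, C2, C3, C6 and C9, in the reaction `C=[C:9](C)/[C:6](N)=[C:3](/N)[C:2](C)=O>>C=[C:9](C)[C:2](C)=O.N[C:3]#[C:6]N`. Let's read the reactant from left to right. C9 carries a methylene end and a methyl group, and it is joined to C6. C6 bears an amino group and is double-bonded to C3. C3 bears another amino group and the carbonyl carbon C2, which also holds a methyl group and the oxygen.

Now read across to the products. C2-C9 forms. C3-C2 breaks and C6-C9 breaks, and C3-C6 rises to a triple bond. The carbonyl piece and the piece around C9 leave as one molecule. C3 and C6 remain as the other product, with an amino group on each carbon.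

The saddle point and the minima on both sides were optimised at B3LYP-D3(BJ)/def2-SVP in the gas phase. Every other level here is a single point on those geometries. So your question becomes two smaller ones. What does each of the other levels do to the barrier? And what value does the barrier take at each level?

One convention covers what comes next: unless something else is named, an energy here is an electronic energy at B3LYP-D3(BJ)/def2-SVP in the gas phase, and a barrier is counted from the minimum at the reactant end of the path.

Take the shifts one level at a time. Set against B3LYP-D3(BJ)/def2-SVP, B3LYP/def2-SVP//B3LYP-D3(BJ)/def2-SVP moves the barrier, counted from the minimum at the reactant end of the path, by 0.4 kcal/mol, which counts as about the same, both in electronic energy in the gas phase. The next single point brings its own shift: set against B3LYP-D3(BJ)/def2-SVP, M06-2X/def2-TZVP//B3LYP-D3(BJ)/def2-SVP raises the barrier, counted from the minimum at the reactant end of the path, by 2.0 kcal/mol, both in electronic energy in the gas phase. For the last one, set against B3LYP-D3(BJ)/def2-SVP, ωB97M-V/def2-TZVP//B3LYP-D3(BJ)/def2-SVP raises the barrier, counted from the minimum at the reactant end of the path, by 1.2 kcal/mol, both in electronic energy in the gas phase.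

With those differences in hand, what are the barriers themselves? The starting value is a barrier of 92.9 kcal/mol in electronic energy above the minimum at the reactant end of the path at B3LYP-D3(BJ)/def2-SVP in the gas phase. In the same order, next comes a barrier of 93.3 kcal/mol in electronic energy above the minimum at the reactant end of the path at B3LYP/def2-SVP//B3LYP-D3(BJ)/def2-SVP in the gas phase. The third value is a barrier of 94.9 kcal/mol in electronic energy above the minimum at the reactant end of the path at M06-2X/def2-TZVP//B3LYP-D3(BJ)/def2-SVP in the gas phase. The series closes with a barrier of 94.1 kcal/mol in electronic energy above the minimum at the reactant end of the path at ωB97M-V/def2-TZVP//B3LYP-D3(BJ)/def2-SVP in the gas phase.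

You can ask the same thing of the two ends of the path, taking the levels in the same order. The series opens with a reaction energy of 45.5 kcal/mol in electronic energy between the minima at the two ends of the path at B3LYP-D3(BJ)/def2-SVP in the gas phase. Then comes a reaction energy of 43.6 kcal/mol in electronic energy between the minima at the two ends of the path at B3LYP/def2-SVP//B3LYP-D3(BJ)/def2-SVP in the gas phase. The third entry is a reaction energy of 43.3 kcal/mol in electronic energy between the minima at the two ends of the path at M06-2X/def2-TZVP//B3LYP-D3(BJ)/def2-SVP in the gas phase. The last is a reaction energy of 45.5 kcal/mol in electronic energy between the minima at the two ends of the path at ωB97M-V/def2-TZVP//B3LYP-D3(BJ)/def2-SVP in the gas phase.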